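`[Pd+:3]([c:4]1c(C(=O)OCc2ccc(C(C)(C)C)cc2)n(C)nc1C)(<-[P:6](c1ccccc1)(c1ccccc1)c1ccccc1)<-[OH:2][B-:5](O)(O)[c:1]1sccc1`

Two aryl groups to track: the pyrazole ring sits on Pd3 through C4, and the thiophene ring sits on B5 through C1, the carbon next to sulfur. Here is the step.

`[Pd+:3]([c:4]1c(C(=O)OCc2ccc(C(C)(C)C)cc2)n(C)nc1C)(<-[P:6](c1ccccc1)(c1ccccc1)c1ccccc1)<-[OH:2][B-:5](O)(O)[c:1]1sccc1>>[Pd:3]([c:1]1sccc1)([c:4]1c(n(C)nc1C)C(=O)OCc1ccc(cc1)C(C)(C)C)(<-[P:6](c1ccccc1)(c1ccccc1)c1ccccc1)<-[OH:2][B:5](O)O`

The step is the transmetalation of an aryl boronate to palladium. Going around the metal, Pd3 carries C4, P6 and the hydroxyl oxygen O2, and the drawing puts the positive charge on it. P6 belongs to triphenylphosphine. At the start C1 is bound to B5 and already reaches the fourth site on Pd3. Counting that contact, Pd3, O2, B5 and C1 make a four-membered ring. At the start B5 has four neighbours, C1 and three oxygens, and the drawing puts the negative charge on it. In the end drawing B5 holds its three oxygens alone and O2 still sits on Pd3. Both carbons flanking C4 are substituted: one holds a methyl group, the other the ester, whose benzyl ring ends in a tert-butyl group. The bond Pd3-C1 is completed, and C1-B5 is lost. Every figure below comes from one source. The neural network potential OrbMol v2 yielded energies and geometries.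

The forecaster looked only at the drawing and took the start for a zwitterion, with cationic palladium and anionic boron, and judged that C1 already leaned into the vacant site opposite P6, so little reorganisation was needed. In that view the anionic boron and the electron-rich thiophene made C1 a good nucleophile, the neighbouring sulfur helped the ipso carbon as it became bridged, and the ester-bearing pyrazolyl made palladium somewhat more electrophilic. The tert-butylbenzyl ester was dismissed as a remote spectator that might add some dispersion. The forecaster settled on a modest barrier, set mostly by strain in the four-membered ring and the loss of the carbon-boron bond. The saddle point was pictured as early to central, with the forming bond already near bonding distance yet longer than its final value. The end was judged clearly exothermic, with charge separation gone, boron planar among its oxygens, and a strong palladium-aryl bond formed, even opposite phosphine and with boric acid held only weakly through O2.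

Now the calculation, energies first. Counting starts at the starting minimum, with gas-phase electronic energy, unless said otherwise. The path runs through a climb of 8.5 kcal/mol in electronic energy to the saddle point. The path was traced from one initial conformer. The forecast of 10.0 kcal/mol for the barrier in electronic energy turned out 1.5 kcal/mol too high. The profile also holds a free energy barrier of 8.3 kcal/mol at 298 K (Grimme's treatment of low modes) and a barrier of 17.6 kcal/mol in electronic energy for the way back. The step ends 9.1 kcal/mol below its start in electronic energy, and in free energy at 298 K the end lies at -9.4 kcal/mol against the start. For end minus start in electronic energy the forecast stood at -15.0 kcal/mol, 5.9 kcal/mol too low.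

Then the geometry, beginning at the metal. Pd3-C1 is 2.30 Å in the first minimum, 2.13 Å at the transition state and 2.04 Å in the second minimum. The guess for the forming bond at the transition state, 2.20 Å, lay 0.07 Å too long. Next, over to boron. C1-B5 passes from 1.66 Å in the first minimum to 2.02 Å in the transition structure. The guess for the breaking bond at the saddle point, 1.85 Å, turned out 0.17 Å too short. The other neighbours of the metal get their own lines in my notes. At the saddle point the four atoms on Pd3 pair off, C1 across from P6 and O2 across from C4. The angle C4-Pd3-O2 passes from 174° in the first minimum to 172° in the transition structure and to 176° in the second minimum. Pd3-P6 passes from 2.25 Å in the first minimum to 2.30 Å at the saddle and to 2.34 Å in the second minimum. Pd3-O2 passes from 2.13 Å in the first minimum to 2.14 Å at the saddle point. Last, the four-membered ring itself. The angle Pd3-C1-B5 is 88° in the first minimum and 81° at the saddle. B5-O2 stands at 1.48 Å at the saddle point, against 1.54 Å in the first minimum and 1.39 Å in the second minimum.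

Two notes for the margin, the first on the numbers themselves. The potential aims to copy ωB97M-V/def2-TZVPD. The second concerns what they cover. This is one step of the cycle, from a complex treated as already formed.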